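A forecaster approaching this step could see the drawn structures and the list of bonds that change, along with the level of theory and the medium. It could see no number from the calculation. The discussion that follows keeps to this one step, which is drawn as `C=[CH:5][CH2:8][CH:1](N)[N:4](C)C>>N[CH:1]=[CH2:8].C=[CH:5][N:4](C)C`.

The reactant `C=[CH:5][CH2:8][CH:1](N)[N:4](C)C` is an open chain, and no ring stands in either product. Its carbon C1 bears a free amino group and a dimethylamino group, whose nitrogen is N4. C1 is also joined to the methylene carbon C8, and C8 is joined to C5, the inner carbon of a vinyl group. One molecule enters the step and two leave it. The product `[CH2:8]=[CH:1]N` keeps the free amino group on C1 and has C8 as its methylene end. The product `C=[CH:5][N:4](C)C` holds the vinyl group of the reactant, now bonded through C5 to the dimethylamino nitrogen. Two bonds break, C1-N4 and C8-C5. One bond forms, N4-C5. C1-C8 rises to a double bond. The atoms N4, C1, C8 and C5 are linked in a loop by these changes, so the reacting atoms form a ring of four atoms at the transition state.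

The forecaster reasoned that the step was a single concerted move in which N4 would migrate from C1 to C5. It judged that four-centre exchanges of this kind would be electronically disfavored. The free amino group on C1 was expected to push its lone pair into the emerging double bond as the dimethylamino group departed. N4 was expected to bring its own lone pair to the incoming bond with C5. The forecaster thought that this help would relax the orbital restriction only in part. It concluded that the four-membered arrangement and the stretching of two strong bonds would weigh more heavily than that help. The forecaster inferred its figure for the barrier from that balance. The forecaster expected both breaking bonds to be stretched but still unsevered at the saddle point. It expected C8-C5 to reach a longer distance than C1-N4 because a carbon-carbon bond should break later and more reluctantly, but that inference is mistaken, since a bond that breaks later is less stretched at the saddle point. The forecaster concluded that the bonds would stand midway between made and broken, and that the transition state would be central.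

The calculation now takes over from the reasoning, beginning with the energy. Unless something else is named, an energy here is an electronic energy at ωB97M-V/def2-TZVP on geometries from B3LYP-D3(BJ)/def2-SVP in the gas phase, and a barrier is counted from the minimum at the reactant end of the path. For the climb from the reactant, the calculation arrives at a barrier of 76.4 kcal/mol in electronic energy above the minimum at the reactant end of the path at ωB97M-V/def2-TZVP//B3LYP-D3(BJ)/def2-SVP in the gas phase. The blind forecast of 52.0 kcal/mol for the barrier in electronic energy above the minimum at the reactant end of the path at ωB97M-V/def2-TZVP//B3LYP-D3(BJ)/def2-SVP in the gas phase came out 24.4 kcal/mol too low. The step as a whole comes with a reaction energy of 11.1 kcal/mol in electronic energy between the minima at the two ends of the path at ωB97M-V/def2-TZVP//B3LYP-D3(BJ)/def2-SVP in the gas phase.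

The geometry is the next question. The two bonds that break start out with a C1-N4 distance of 1.47 Å at the reactant end of the path and a C8-C5 distance of 1.50 Å. On the carbon-nitrogen bond that breaks, the saddle point has a C1-N4 distance of 2.06 Å at the transition state. The forecast of 2.05 Å for C1-N4 came out 0.01 Å too short, which counts as a hit. On the carbon-carbon bond that breaks, the optimised structure has a C8-C5 distance of 1.65 Å. The forecast of 2.15 Å for C8-C5 came out 0.50 Å too long. The forming bond has an N4-C5 distance of 1.55 Å, set beside an N4-C5 distance of 1.39 Å at the product end of the path.

Electronic structure comes next. By bond order is meant the Wiberg bond order in the IAO basis, by charge the IAO charge, at B3LYP-D3(BJ)/def2-SVP. The vinyl carbon C5 has a charge of -0.11 e on C5 at the reactant end of the path and a charge of 0.01 e on C5 at the transition state. The nitrogen N4 has a charge of -0.26 e on N4 at the reactant end of the path and a charge of -0.16 e on N4 at the transition state. For C1 the values are a charge of 0.11 e on C1 at the reactant end of the path and a charge of 0.06 e on C1 at the transition state. For C8 they are a charge of -0.26 e on C8 at the reactant end of the path and a charge of -0.31 e on C8 at the transition state.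

Among the bonds that break, the bond order of C8-C5 at the transition state, 0.81, is larger than that of C1-N4, 0.39. The forming bond has an N4-C5 bond order of 0.83 at the transition state, and the bond between C1 and C8 has a C1-C8 bond order of 1.09. Expressed as progress, N4-C5 has covered 73% of the way to its product bond order, and C1-N4 has covered 61% of the way to its product bond order. C8-C5 has covered 22% of the way to its product bond order. Across the three, the three forming and breaking bonds have made 52% of their change in bond order on average, with a synchronicity of 0.71 at the transition state. Along the path N4-C5 changes before C8-C5, and along the path C8-C5 lags behind C1-N4. On the character of the saddle point as a whole, the blind forecast that the transition state would be central holds: the saddle point is central.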